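Five atoms make up the ring in which the bonds change, and the reaction as drawn names them: `CC(C)[C:9]#[N+:1][O-:3].CN(C)[C:4]#[N:6]>>CC(C)[c:9]1[n:1][o:3][c:4](N(C)C)[n:6]1`. As drawn, from left to right, this step is a 1,3-dipolar cycloaddition of a nitrile oxide to a cyano group. On one side stand C9, N1 and O3 in a chain: C9 carries the isopropyl group, N1 bears a formal positive charge and O3 a formal negative one. On the other side stand C4 and N6, with the dimethylamino group on C4. Two bonds form, C9-N6 and O3-C4, and the five atoms close into a ring.

What has to be known before anyone speaks of the barrier of this step? How high is the saddle point? Does that height stay put when the kind of energy changes? And where does the step end?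

A height needs its terms: energies are given in electronic energy at ωB97M-V/def2-TZVP//B3LYP-D3(BJ)/def2-SVP in the gas phase and a barrier is counted from the separated molecules, unless something else is named. For the saddle point, the calculation gives an 11.0 kcal/mol barrier at ωB97M-V/def2-TZVP//B3LYP-D3(BJ)/def2-SVP in the gas phase, in electronic energy, above the separated molecules.

That figure describes molecules with no vibrations at all. What happens once they vibrate? Adding the zero-point energy brings an 11.7 kcal/mol barrier at ωB97M-V/def2-TZVP//B3LYP-D3(BJ)/def2-SVP in the gas phase, in electronic energy with zero-point energy, above the separated molecules. Is heat content the next thing to ask about? The thermal correction yields an 11.1 kcal/mol barrier at ωB97M-V/def2-TZVP//B3LYP-D3(BJ)/def2-SVP in the gas phase, in enthalpy, above the separated molecules.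

Now the entropy term enters the energy. The free energy comes out as a 24.7 kcal/mol barrier at ωB97M-V/def2-TZVP//B3LYP-D3(BJ)/def2-SVP in the gas phase, in free energy (harmonic, 1 atm), above the separated molecules. The same comparison can be made at the geometry's own level of theory: at B3LYP-D3(BJ)/def2-SVP in the gas phase, free energy (harmonic, 1 atm) in place of electronic energy raises the barrier, counted from the separated molecules, by 13.7 kcal/mol.

Can the soft vibrations be trusted as harmonic? The treatment after Grimme gives each vibration an entropy between that of a harmonic oscillator and that of a free rotor, closer to the rotor the softer the vibration, while zero-point energy and enthalpy stay harmonic. With that treatment the calculation arrives at a 25.2 kcal/mol barrier at ωB97M-V/def2-TZVP//B3LYP-D3(BJ)/def2-SVP in the gas phase, in free energy (low modes after Grimme, 1 atm), above the separated molecules.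

One question remains for the free energy: which standard state is meant? Harmonic modes on the molar scale yield a 22.8 kcal/mol barrier at ωB97M-V/def2-TZVP//B3LYP-D3(BJ)/def2-SVP in the gas phase, in free energy (harmonic, 1 M), above the separated molecules. The low-mode treatment on that scale yields a 23.3 kcal/mol barrier at ωB97M-V/def2-TZVP//B3LYP-D3(BJ)/def2-SVP in the gas phase, in free energy (low modes after Grimme, 1 M), above the separated molecules.

What, then, does the finished ring `CC(C)c1noc(N(C)C)n1` return? The step shows a -53.4 kcal/mol reaction energy at B3LYP-D3(BJ)/def2-SVP in the gas phase, in electronic energy, between the minima at the two ends of the path. The step has a -59.7 kcal/mol reaction energy at ωB97M-V/def2-TZVP//B3LYP-D3(BJ)/def2-SVP in the gas phase, in electronic energy, between the minima at the two ends of the path.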